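`C[C:7]1=[C:9](c2cccc(Cl)c2)[CH2:6][S:2](=O)(=O)[CH2:1]1>>C[C:7]([C:9](c1cccc(Cl)c1)=[CH2:6])=[CH2:1].O=[S:2]=O`

`C[C:7]1=[C:9](F)[CH2:6][S:2](=O)(=O)[CH2:1]1>>C[C:7]([C:9](F)=[CH2:6])=[CH2:1].O=[S:2]=O`

The two reactions shown share their class: either one, taken from left to right as drawn, is a cheletropic loss of sulfur dioxide from a 3-sulfolene to a diene.

The one change: the group on C9 is a 3-chlorophenyl ring in the 3-chlorophenyl member and a fluorine atom in the fluoro member. Left-hand side, for both: one molecule, a five-membered ring made of C1, S2, C6, C9 and C7. S2 is the sulfur and carries two oxygens, C6 and C1 are the methylene carbons on either side of it, and C7 and C9 are joined by the ring's double bond, with a methyl group on C7. Right-hand side, for both: two molecules, sulfur dioxide and an open-chain diene. Sulfur dioxide is S2 with its two oxygens; the diene is the chain C6, C9, C7, C1, with C6 and C1 as its methylene ends. Two bonds break, C6-S2 and C1-S2, and the ring is gone. C6-C9 rises to a double bond, C7-C1 rises to a double bond, and C9-C7 drops to a single bond. Now the group. On the left-hand side it sits directly on C9, an atom whose bonds change, and C9 is next to C6, one of the two carbons bonded to S2. S2 itself is two bonds from C9. On the right-hand side the group is on C9 as an inner carbon of the diene, on the double bond to C6 and next to C7.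

The four numbers rest on the structures optimised at B3LYP-D3(BJ)/def2-SVP; lower means more negative or less positive, and a lower member is named only where the two differ by more than 1.0 kcal/mol; a reaction energy is, for both members, the difference between the separate, relaxed molecules of the two sides, left-hand side subtracted from right-hand side; what is compared throughout is the electronic reaction energy in the gas phase. At B3LYP-D3(BJ)/def2-SVP the 3-chlorophenyl member shows a reaction energy of 10.2 kcal/mol, the fluoro member one of 5.1 kcal/mol; the fluoro member's reaction energy is the lower of the two, by 5.1 kcal/mol. At ωB97M-V/def2-TZVP the reaction energy of the 3-chlorophenyl member is 19.3 kcal/mol and that of the fluoro member 15.1 kcal/mol; the fluoro member's reaction energy is the lower of the two, by 4.2 kcal/mol. The difference, the fluoro member's reaction energy less the 3-chlorophenyl member's, is what a formal exchange would cost or give: the fluoro member's reaction forwards together with the 3-chlorophenyl member's backwards. Putting ωB97M-V/def2-TZVP in place of B3LYP-D3(BJ)/def2-SVP shifts the 3-chlorophenyl member's reaction energy by +9.1 kcal/mol and the fluoro member's by +10.0 kcal/mol; the difference reads -5.1 kcal/mol at B3LYP-D3(BJ)/def2-SVP and -4.2 kcal/mol at ωB97M-V/def2-TZVP and so changes by 0.9 kcal/mol. In this class, where 438 pairs of 294 reactions are counted, one reaction energy shifts by 9.0 kcal/mol and a pair's difference by 0.7 kcal/mol (median sizes); in eight pairs out of ten the difference changes by 1.4 kcal/mol at most; a lower member is named at B3LYP-D3(BJ)/def2-SVP in 330 pairs; at ωB97M-V/def2-TZVP that member stays lower in 295, gives way in none, and the call is too close in 35; this pair was itself counted for the class. Looking ahead to the next pair of this class, the difference at B3LYP-D3(BJ)/def2-SVP serves as the estimate at ωB97M-V/def2-TZVP, to within 1.4 kcal/mol eight times out of ten; the lower member stays the lower in 295 of 330 pairs that can be ranked; single reaction energies are shifted at least twice as much, 9.0 kcal/mol against 0.7 kcal/mol in the median; the accuracy of either level is not what these counts test. This pair's own difference changes by 0.9 kcal/mol between the two settings, within the rule's 1.4 kcal/mol; and the fluoro member keeps the lower reaction energy from B3LYP-D3(BJ)/def2-SVP to ωB97M-V/def2-TZVP.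

How often such an estimate holds was counted on some computed cases of the class; for further cases it may hold less often.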